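`[NH:5]=[CH2:7].[H]/N=[C:9](/C(=O)O)[NH:3]C`

The ring of atoms in which the bonds change has four members at the saddle point, C7, N3, C9 and N5, and the reaction that passes through it is `[NH:5]=[CH2:7].[H]/N=[C:9](/C(=O)O)[NH:3]C>>[H]/N=[C:9](/C(=O)O)[NH:5][CH2:7][NH:3]C`. In this step, as in every member of its class, two carbon-nitrogen bonds form, a carbon-nitrogen bond breaks and a carbon-nitrogen double bond becomes a single bond; the members are steps that start from two molecules, all from a public data set and recomputed here. Membership goes by the changing bonds and by which of them share an atom, not by what else the molecules bear; the largest member has 10 non-hydrogen atoms.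

Methanimine, `[NH:5]=[CH2:7]`, brings the double bond C7-N5; C7 carries two hydrogens and N5 carries one. The partner, `[H]/N=[C:9](/C(=O)O)[NH:3]C`, is an amidine with a carboxylic acid group on its carbon C9. C9 has two nitrogens: N3, which bears a methyl group and one hydrogen, and an unlabelled nitrogen that is doubly bonded to C9 and bears one hydrogen. Two new bonds link the molecules. C7-N3 forms between the methylene end of methanimine and the methylamino nitrogen of the amidine. N5-C9 forms between the imine nitrogen and the amidine carbon. N3-C9 breaks, which takes the methylamino nitrogen off the amidine carbon. C7-N5 drops to a single bond. The product, `[H]/N=[C:9](/C(=O)O)[NH:5][CH2:7][NH:3]C`, is again an amidine, now with N5 on C9 in the place of N3. Its new feature is the chain N5, C7, N3: C7 is a methylene carbon with a nitrogen on either side, N5 bears C9, C7 and one hydrogen, and N3 bears C7, the methyl group and one hydrogen.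

B3LYP-D3(BJ)/def2-SVP for energies, geometries and harmonic frequencies alike, ideal gases at 298.15 K and 1 atm each; in this class two molecules meet at the saddle point, and barriers count from the separated molecules. Zero-point energy, thermal enthalpy and entropy all change on the way up; the first two changes, and minus the temperature times the third, make the electronic barrier a free energy of activation. +15.1 kcal/mol: that is the correction of this step, whose barrier is 44.4 kcal/mol in electronic energy and 59.5 kcal/mol in free energy. +14.2 kcal/mol is the entropy term by itself: where two molecules moved and turned freely, one unit does so at the saddle point, and the rest has become vibration. 102 steps counted for the class: a median correction of +13.9 kcal/mol, four in five between +12.0 kcal/mol and +15.1 kcal/mol; this step's correction lies at the upper end of that range. The rule to carry over: electronic barrier plus 13.9 kcal/mol gives the barrier in free energy, within 1.9 kcal/mol for at least four in five counted steps. 44.4 kcal/mol plus 13.9 kcal/mol makes 58.3 kcal/mol; computed: 59.5 kcal/mol; the gap, 1.2 kcal/mol, lies inside the margin.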